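Question: for the ring closure `N#CC[N:2]=[N+:3]=[N-:7].CC[C:9]#[C:6]C(=O)OC>>CC[c:9]1[n:2](CC#N)[n:3][n:7][c:6]1C(=O)OC`, how high is the barrier at each of five levels when all of them use the same optimised structures?

Start with the drawn structures. In `N#CC[N:2]=[N+:3]=[N-:7]` the azide nitrogen N2 carries a methylene group that bears a cyano group, N3 is the central nitrogen with the formal positive charge, and N7 is the terminal nitrogen with the formal negative charge. In `CC[C:9]#[C:6]C(=O)OC` the alkyne carbon C9 carries an ethyl group and the alkyne carbon C6 carries the methyl ester group. The product `CC[c:9]1[n:2](CC#N)[n:3][n:7][c:6]1C(=O)OC` is a five-membered ring in which N2 is joined to C9 and N7 to C6. Two bonds form: N2-C9 is a new bond, and N7-C6 is a new bond. At the saddle point the reacting atoms form a ring of five atoms. The saddle point and the minima on both sides were optimised at B3LYP-D3(BJ)/def2-SVP, and every other level is a single point on those structures.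

Two things are open. What does leaving out the dispersion term do to the barrier? What does each change of level do to it?

An energy convention is needed here: what follows is electronic energy at B3LYP-D3(BJ)/def2-SVP in the gas phase wherever nothing else is named, with each barrier counted from the separated molecules.

On the dispersion term, at B3LYP-D3(BJ)/def2-SVP, in electronic energy, the D3(BJ) dispersion term lowers the barrier, counted from the separated molecules, by 7.2 kcal/mol. With the basis set exchanged, set against B3LYP-D3(BJ)/def2-SVP, B3LYP-D3(BJ)/def2-TZVP//B3LYP-D3(BJ)/def2-SVP raises the barrier, counted from the separated molecules, by 3.5 kcal/mol, both in electronic energy in the gas phase. Next comes the exchange of the functional alone: set against B3LYP-D3(BJ)/def2-SVP, PBE0-D3(BJ)/def2-SVP//B3LYP-D3(BJ)/def2-SVP moves the barrier, counted from the separated molecules, by 0.1 kcal/mol, which counts as about the same, both in electronic energy in the gas phase. For the remaining level, set against B3LYP-D3(BJ)/def2-SVP, ωB97X-D/def2-TZVP//B3LYP-D3(BJ)/def2-SVP raises the barrier, counted from the separated molecules, by 7.6 kcal/mol, both in electronic energy in the gas phase.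

Now the barriers themselves, in the same order. The starting value is a barrier in electronic energy above the separated molecules at B3LYP-D3(BJ)/def2-SVP in the gas phase that comes to 12.4 kcal/mol. With the dispersion term left out, the calculation gives a barrier in electronic energy above the separated molecules at B3LYP/def2-SVP//B3LYP-D3(BJ)/def2-SVP in the gas phase that comes to 19.6 kcal/mol. The single point with the exchanged basis set yields a barrier in electronic energy above the separated molecules at B3LYP-D3(BJ)/def2-TZVP//B3LYP-D3(BJ)/def2-SVP in the gas phase that comes to 15.9 kcal/mol. The fourth level has a barrier in electronic energy above the separated molecules at PBE0-D3(BJ)/def2-SVP//B3LYP-D3(BJ)/def2-SVP in the gas phase that comes to 12.4 kcal/mol. The fifth level has a barrier in electronic energy above the separated molecules at ωB97X-D/def2-TZVP//B3LYP-D3(BJ)/def2-SVP in the gas phase that comes to 20.0 kcal/mol.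

How does the product side stand at these levels? The optimisation's own level finds a reaction energy of -78.8 kcal/mol in electronic energy between the separate, relaxed molecules of the two sides at B3LYP-D3(BJ)/def2-SVP in the gas phase. The level that omits the dispersion term has a reaction energy of -70.2 kcal/mol in electronic energy between the separate, relaxed molecules of the two sides at B3LYP/def2-SVP//B3LYP-D3(BJ)/def2-SVP in the gas phase. Then comes a reaction energy of -69.6 kcal/mol in electronic energy between the separate, relaxed molecules of the two sides at B3LYP-D3(BJ)/def2-TZVP//B3LYP-D3(BJ)/def2-SVP in the gas phase. The computed value at the fourth level is a reaction energy of -87.8 kcal/mol in electronic energy between the separate, relaxed molecules of the two sides at PBE0-D3(BJ)/def2-SVP//B3LYP-D3(BJ)/def2-SVP in the gas phase. The series closes with a reaction energy of -76.7 kcal/mol in electronic energy between the separate, relaxed molecules of the two sides at ωB97X-D/def2-TZVP//B3LYP-D3(BJ)/def2-SVP in the gas phase.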